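The case pairs an organic azide, `N#CC[N:1]=[N+:7]=[N-:6]`, with a terminal alkyne, `C[Si](C)(C)[C:5]#[CH:2]`. In the azide, N1 carries a methylene group that in turn bears a cyano group; N7 is the central nitrogen, drawn with a positive formal charge, and N6 is the terminal nitrogen, drawn with a negative one. In the alkyne, C5 bears the trimethylsilyl group and C2 bears only a hydrogen atom. The product is `C[Si](C)(C)[c:5]1[n:6][n:7][n:1](CC#N)[cH:2]1`, a five-membered ring with three adjacent nitrogen atoms and two carbon atoms.

Comparison of the two sides of the equation fixes the connectivity. The substituted nitrogen is joined to the unsubstituted alkyne carbon: N1-C2 forms. The terminal nitrogen is joined to the silyl-bearing carbon: N6-C5 forms. The silyl group and the cyanomethyl group therefore end up on ring atoms that are separated by the ring carbon that holds the hydrogen. Within the alkyne, the triple bond as drawn gives way to a ring bond between the same two carbon atoms.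

The drawings leave several things open. Where do the four reacting atoms stand at the start of the stretch in which the bonds change, and what is the energy there? How high is the barrier, and where on the path does the transition state lie? Do the two new bonds, whose ends carry such different groups, change together or one after the other? The remainder of this discussion takes these questions along the path, from the reactant end to the product end.

Two conventions are needed beforehand. For the energies, barriers are counted from the complex of the two partners; unless something else is named they are given in electronic energy, in the gas phase, at B3LYP-D3(BJ)/def2-SVP. For the bonding descriptors, bond orders are Wiberg bond orders in the IAO basis and charges are IAO charges.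

The place to begin is the pair of contacts between the azide termini and the alkyne carbons near the reactant end. 2% into the stretch of the path in which the bonds change, the electronic energy at B3LYP-D3(BJ)/def2-SVP in the gas phase stands at 11.3 kcal/mol above the complex of the two partners; N1-C2 is 2.46 Å long (bond order 0.08), N6-C5 is 2.58 Å long (0.07).

The next matter is the top of the profile. The calculation places there a 17.0 kcal/mol barrier in electronic energy above the complex of the two partners at B3LYP-D3(BJ)/def2-SVP in the gas phase. A single-point evaluation on the same geometries returns a 21.0 kcal/mol barrier in electronic energy above the complex of the two partners at ωB97M-V/def2-TZVP//B3LYP-D3(BJ)/def2-SVP in the gas phase. As to location, the transition state lies at 32% of the stretch of the path in which the bonds change. Whether one contact has outrun the other at this geometry can be stated directly: at the transition state, N6-C5 and N1-C2 are about equally far along.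

Beyond the saddle point, attention goes to the same two contacts on the product side, and to where the energy stands relative to the complex. 73% into the stretch of the path in which the bonds change, the electronic energy at B3LYP-D3(BJ)/def2-SVP in the gas phase stands at 12.0 kcal/mol below the complex of the two partners; N1-C2 is 1.70 Å long (bond order 0.87), N6-C5 is 1.73 Å long (0.90).

What remains is the question of sequence over the whole stretch, and on this the computed path is explicit: along the path N6-C5 and N1-C2 change together.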